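Notes to self on this rearrangement, written so I can redo the reasoning later from the drawing alone.

Start with what sits where in `C/[CH:7]=[CH:9]\[CH2:5][O:6]/[CH:4]=[CH:2]/c1ccoc1`. O6 is an ether oxygen between two unsaturated arms. On one side it is bonded to C4, and C4 is double-bonded to C2, which carries the furan ring. On the other side it is bonded to the methylene carbon C5, which is joined to C9, and C9 is double-bonded to C7, which carries a methyl group. The product is `C[C@H:7]([CH:9]=[CH2:5])[C@H:2](c1ccoc1)[CH:4]=[O:6]`. Comparing the two drawings: C2-C7 forms and O6-C5 breaks. C4-O6 rises to a double bond, giving the aldehyde, and C5-C9 rises to a double bond, giving the terminal alkene. C2-C4 drops to a single bond, and C9-C7 drops to a single bond. C2 and C7 both end up as stereocentres. The reacting atoms make a ring of six at the transition state, and the shape here is the boat.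

What would one expect with no numbers at hand? The forecaster reasoned that a shift around such a ring should pass over one saddle point with no intermediate. For the height, the forecaster argued that the conjugating furan ring on C2 should bring the barrier down somewhat. It reasoned that the boat shape would add a penalty back through eclipsing across the ring. For the sequence, the forecaster thought that the oxygen could hold charge, and that the methyl group would stabilise the emerging allyl fragment. The forecaster pictured the furan ring stabilising the other fragment, so the carbon-oxygen bond should stretch before the carbon-carbon bond gets made. The saddle point was expected near the middle of the path.

Conventions before any number: barriers are counted from the minimum at the reactant end of the path; unless something else is named they are given in electronic energy, in the gas phase, at B3LYP-D3(BJ)/def2-SVP. Also, bond orders are Wiberg bond orders in the IAO basis.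

Now walk the path. At the reactant end of the bond-changing stretch, look at the gap between the two carbon termini and at the ether bond: 1% into the stretch of the path in which the bonds change, the electronic energy at B3LYP-D3(BJ)/def2-SVP in the gas phase stands at 15.4 kcal/mol above the minimum at the reactant end of the path; C2-C7 is 2.83 Å long (bond order 0.02), O6-C5 is 1.52 Å long (0.85).

Next question: where is the top? In the calculation, the transition state comes at 38% of the stretch of the path in which the bonds change. Judging its place, the blind forecast that the transition state would be central holds: judged by how far the bond changes have come, the transition state is central.

How high is it? The climb comes out as a barrier of 29.4 kcal/mol in electronic energy above the minimum at the reactant end of the path at B3LYP-D3(BJ)/def2-SVP in the gas phase. A single-point energy on the same geometry gives a barrier of 36.4 kcal/mol in electronic energy above the minimum at the reactant end of the path at ωB97M-V/def2-TZVP//B3LYP-D3(BJ)/def2-SVP in the gas phase. The blind forecast of 30.0 kcal/mol for the barrier in electronic energy above the minimum at the reactant end of the path at B3LYP-D3(BJ)/def2-SVP in the gas phase came out 0.6 kcal/mol too high, which counts as a hit.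

Which of the two bonds moves when? The midpoints are what to check. For the ether bond, O6-C5 reaches half of its change at 29% of the stretch of the path in which the bonds change. For the carbon-carbon bond, C2-C7 reaches half of its change at 62% of that stretch. As for the sequence, the blind forecast that O6-C5 would change before C2-C7 along the path holds: along the path C2-C7 lags behind O6-C5.

Then the number of stages along the way: the forecast that the path would run in one stage holds: the path has a single stage.

Finally, the product end, with the same two distances to look at: 98% into the stretch of the path in which the bonds change, the electronic energy at B3LYP-D3(BJ)/def2-SVP in the gas phase stands at 5.8 kcal/mol above the minimum at the reactant end of the path; C2-C7 is 1.73 Å long (bond order 0.85), O6-C5 is 2.59 Å long (0.02).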